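`C[C@@H:8]1[CH:5]=[C:9](C(F)(F)F)[CH2:7][N:6]=[N:1]1>>C/[CH:8]=[CH:5]/[C:9](C(F)(F)F)=[CH2:7].[N:6]#[N:1]`

`C[C@@H:8]1[CH:5]=[C:9]([N+](=O)[O-])[CH2:7][N:6]=[N:1]1>>C/[CH:8]=[CH:5]/[C:9]([N+](=O)[O-])=[CH2:7].[N:6]#[N:1]`

The two reactions drawn here belong to one class: read from left to right, each is a retro-Diels-Alder loss of dinitrogen from a 3,6-dihydropyridazine to a diene.

The trifluoromethyl member and the nitro member share one six-membered ring of four carbons and two nitrogens. Read round the ring, N1 is double-bonded to N6, N6 is joined to the methylene carbon C7, C7 to C9, C9 by a double bond to C5, C5 to C8, and C8, a stereocentre carrying a methyl group and a hydrogen, back to N1. In both members C8-N1 breaks and C7-N6 breaks. In the same step C5-C9 drops to a single bond, C8-C5 rises to a double bond, C9-C7 rises to a double bond, and N6-N1 rises to a triple bond. The one group that differs stands on C9: a trifluoromethyl group, attached through its carbon, in the trifluoromethyl member, and a nitro group, attached through its nitrogen, in the nitro member. C9 belongs to neither breaking bond; it is directly bonded to C7, one end of C7-N6, and is separated from C8 by C5. The products of each member are dinitrogen, from N1 and N6, and an open-chain diene with C7 as its methylene end, the varied group on C9 and the methyl group on C8.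

The zero of both barriers is the reactant at its lowest located minimum; gaps of 1.0 kcal/mol or less are left uncalled; all barriers here are electronic energies in the gas phase; one set of geometries, from B3LYP-D3(BJ)/def2-SVP, serves both levels. For the trifluoromethyl member the barrier at B3LYP-D3(BJ)/def2-SVP is 8.7 kcal/mol, for the nitro member it is 6.6 kcal/mol, a gap of 2.1 kcal/mol with the nitro member as the lower. The barriers at B3LYP-D3(BJ)/def2-TZVP are 7.0 kcal/mol for the trifluoromethyl member and 5.2 kcal/mol for the nitro member: the two lie 1.8 kcal/mol apart, and the nitro member has the lower barrier. The barriers move by -1.7 kcal/mol for the trifluoromethyl member and by -1.4 kcal/mol for the nitro member between B3LYP-D3(BJ)/def2-SVP and B3LYP-D3(BJ)/def2-TZVP; taken as the nitro member's barrier less the trifluoromethyl member's, the gap is -2.1 kcal/mol at B3LYP-D3(BJ)/def2-SVP and -1.8 kcal/mol at B3LYP-D3(BJ)/def2-TZVP, a move of 0.3 kcal/mol. With 315 pairs of 253 reactions of this class counted, a barrier's move has a median size of 1.6 kcal/mol, a gap's move one of 0.3 kcal/mol, and eight of ten gaps move by no more than 0.7 kcal/mol; among the 144 pairs with a called gap at B3LYP-D3(BJ)/def2-SVP the order is the same at B3LYP-D3(BJ)/def2-TZVP for 123, the other way round for none and too close to call for 21; this pair is among those counted. Where a further pair of the class comes in, the gap at B3LYP-D3(BJ)/def2-SVP stands for the gap at B3LYP-D3(BJ)/def2-TZVP, give or take 0.7 kcal/mol in eight cases of ten; the barriers themselves move at least twice as far: 1.6 kcal/mol in the median against 0.3 kcal/mol; how true either level is lies outside these numbers. This pair's own move of the gap, 0.3 kcal/mol, lies within the 0.7 kcal/mol that covers eight cases of ten; and the order stands: the lower barrier is the nitro member's at B3LYP-D3(BJ)/def2-SVP and at B3LYP-D3(BJ)/def2-TZVP.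

How often such an estimate holds was counted on some computed cases of the class; for further cases it may hold less often.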